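Let us put the step on the board: `Cl[C:1](/[CH:8]=[CH:7]/CCC[CH:9]=[CH2:3])=[CH2:6]>>Cl[C:1]1=[CH:8][C@H:7]2CCC[C@@H:9]2[CH2:3][CH2:6]1`. The forecaster thought that the chlorine on C1 would be only a weak perturbation of the diene. As drawn, from left to right, this step is an intramolecular Diels-Alder reaction.

We read the drawing carefully before going further. The diene runs from C6 through C1 and C8 to C7, with the chlorine on C1. The alkene, C9 and C3, is a terminal one, and a chain of three methylene carbons ties it to C7. Two bonds form, C7-C9 and C6-C3. The C7-C9 closure gives a five-membered ring through the chain, and the C6-C3 closure completes a six-membered ring that holds the chlorine-bearing carbon. C8-C1 rises to a double bond, while C7-C8, C1-C6 and C9-C3 each drop to a single bond.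

Now let us follow the forecaster. The forecaster reasoned that the alkene would bring no polarizing group to the reaction. It judged that the electronic demand would be poorly matched, and it expected that mismatch to push the barrier up. The forecaster argued that the tether would remove part of the translational cost.

Then come the two forming bonds. The forecaster reasoned that the tether would force C7 and C9 into proximity. C7-C9 should be the tighter of the two at the transition state, and C6-C3 should stay noticeably longer.

The forecaster pictured both new bonds still beyond single-bond length, with the pi systems only partly reorganized. It concluded that the transition state would lie midway along the path.

With that on the board, we turn to the calculation. The setting, unless another is named: free energy (harmonic, 1 atm), ωB97M-V/def2-TZVP//B3LYP-D3(BJ)/def2-SVP, the gas phase, with a barrier measured from the reactant at its lowest located minimum.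

We begin with the climb. The calculation gives a barrier that comes to 32.0 kcal/mol in free energy (harmonic, 1 atm) above the reactant at its lowest located minimum at ωB97M-V/def2-TZVP//B3LYP-D3(BJ)/def2-SVP in the gas phase. The blind forecast of 28.0 kcal/mol for the barrier in free energy (harmonic, 1 atm) above the reactant at its lowest located minimum at ωB97M-V/def2-TZVP//B3LYP-D3(BJ)/def2-SVP in the gas phase was 4.0 kcal/mol too low. Across the full step we have a reaction energy of -29.4 kcal/mol in free energy (harmonic, 1 atm) between the reactant and the product, each at its lowest located minimum at ωB97M-V/def2-TZVP//B3LYP-D3(BJ)/def2-SVP in the gas phase.

Now we look at the saddle point itself, where the ring fusion is trans. It carries a single imaginary frequency of 496i cm-1. Along the path the bonds change in one stage. In the imaginary mode, C7-C9 makes up 43% of the stretching of the two forming bonds in the imaginary mode, and C6-C3 makes up 57% of the stretching of the two forming bonds in the imaginary mode.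

Let us take the distances one at a time. The optimised structure has C7-C9 measuring 2.23 Å at the transition state. The forecast of 2.12 Å for C7-C9 was 0.11 Å too short, which counts as a hit. On the other side of the new ring, we read C6-C3 measuring 2.24 Å. The forecast of 2.35 Å for C6-C3 was 0.11 Å too long, which counts as a hit. For scale, the calculation has C7-C9 measuring 1.53 Å at the product end of the path and C6-C3 measuring 1.54 Å.

How far have the bonds come at the saddle point? The charges are IAO charges and the bond orders are of Wiberg's kind, in the IAO basis, at B3LYP-D3(BJ)/def2-SVP. The two new bonds show C7-C9 with a bond order of 0.34 at the transition state and C6-C3 with a bond order of 0.38. Around the old diene we find C1-C6 with a bond order of 1.48, C8-C1 with a bond order of 1.35 and C7-C8 with a bond order of 1.49. The old alkene has C9-C3 with a bond order of 1.52.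

We can put those orders on a common footing. C7-C9 stands at 34% of its change in bond order, and C6-C3 stands at 38% of its change in bond order. The two forming bonds have made 36% of their change in bond order on average. At the transition state, C6-C3 and C7-C9 are about equally far along. The blind forecast that the transition state would be central does not hold: the transition state is early.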